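`C[C:2](C[C:8](=O)[O:6]N)=[O:4]`

Let us put the bonds on the board. C2-O6 forms, C8-O4 forms, and C8-O6 breaks; C2-O4, drawn double in the reactant, drops to a single bond. We write the whole step as `C[C:2](C[C:8](=O)[O:6]N)=[O:4]>>C[C@@:2]1([O:6]N)C[C:8](=O)[O:4]1`.

Now we read the reactant, `C[C:2](C[C:8](=O)[O:6]N)=[O:4]`. C2 is a ketone carbon that carries a methyl group and a methylene group, and O4 is its carbonyl oxygen. The methylene group links C2 to C8. C8 is the acyl carbon, with its own carbonyl oxygen and with O6, and O6 bears the amino group. In the product, `C[C@@:2]1([O:6]N)C[C:8](=O)[O:4]1`, O6 and its amino group stand on C2, while O4 bridges C2 and C8. C2, the methylene carbon, C8 and O4 are then joined in a cycle, so a lactone of four ring atoms is drawn.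

At the saddle point the reacting atoms C2, O4, C8 and O6 form a ring of four atoms. We note that the methylene carbon is a spectator here. The saddle point and the minima on both sides of it were optimised at B3LYP-D3(BJ)/def2-SVP, and each of the other levels is a single point on those geometries.

What is open, then? How high is the barrier for this exchange at the level of the geometries? What does this level give once the dispersion term is left out? What does the other level, with its own basis set, give? And what is the energy of the product end against the reactant end?

A word on bookkeeping as we reach the energies: energies are given in electronic energy at B3LYP-D3(BJ)/def2-SVP in the gas phase, unless something else is named, and a barrier is counted from the minimum at the reactant end of the path.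

We take the barriers as the opening item, and with the saddle point and the minima on both sides kept as optimised at B3LYP-D3(BJ)/def2-SVP, the barrier in electronic energy above the minimum at the reactant end of the path in the gas phase comes to 61.1 kcal/mol at B3LYP-D3(BJ)/def2-SVP, 62.2 kcal/mol at B3LYP/def2-SVP and 60.9 kcal/mol at ωB97M-V/def2-TZVP.

The reaction energies get a paragraph of their own. For the level of the geometries we write down a reaction energy of 10.4 kcal/mol in electronic energy between the minima at the two ends of the path at B3LYP-D3(BJ)/def2-SVP in the gas phase. Beside it on the board goes a reaction energy of 10.5 kcal/mol in electronic energy between the minima at the two ends of the path at B3LYP/def2-SVP//B3LYP-D3(BJ)/def2-SVP in the gas phase. The third entry is a reaction energy of 7.8 kcal/mol in electronic energy between the minima at the two ends of the path at ωB97M-V/def2-TZVP//B3LYP-D3(BJ)/def2-SVP in the gas phase.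

Now the shifts of the barrier. For the dispersion term, at B3LYP-D3(BJ)/def2-SVP, in electronic energy, the D3(BJ) dispersion term lowers the barrier, counted from the minimum at the reactant end of the path, by 1.1 kcal/mol. For the remaining level, in electronic energy in the gas phase, the change from B3LYP-D3(BJ)/def2-SVP to ωB97M-V/def2-TZVP//B3LYP-D3(BJ)/def2-SVP moves the barrier, counted from the minimum at the reactant end of the path, by 0.2 kcal/mol, which counts as about the same.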